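`C[C:2]1(C)[C:6](=O)[CH:3]=[C:4]1c1ccccc1`

I start with what sits on the ring. The reactant has a four-membered ring of carbon atoms. C2 carries two methyl groups. C6 carries the carbonyl oxygen. C4 carries the phenyl group. C3 carries one hydrogen and nothing else. C2 is bonded to both C6 and C4, and C3 stands between C6 and C4, joined to C4 by the ring double bond. I commit to that reading and write the step down: `C[C:2]1(C)[C:6](=O)[CH:3]=[C:4]1c1ccccc1>>C[C:2](C)=[C:4](c1ccccc1)[CH:3]=[C:6]=O`.

As drawn, from left to right, this step is an electrocyclic ring opening of a cyclobutenone to a vinylketene.

Now I go through the changes one at a time. C6-C2 breaks. No new bond forms between atoms that were apart. C6-C3 rises to a double bond, so C6 ends up doubly bonded to both C3 and the oxygen. C4-C2 rises to a double bond, so the two methyl groups end up on an alkene carbon. C3-C4 drops to a single bond. The phenyl group stays on C4 and C3 keeps its hydrogen. The ring is gone and I have an open chain.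

What should this cost, and how should it run? The forecaster pictured one motion with all these changes in a single stage. The forecaster reasoned that an oxygen lone pair would feed into the stretching C6-C2 bond. The barrier should then lie somewhat under that of a plain cyclobutene. The forecaster thought that the phenyl group on C4 would end up conjugated with the new double bond and with the ketene. The forecaster expected the loss of the ring and this conjugation to leave the step close to thermoneutral or slightly downhill. The transition state should then sit near the middle of the path. There the forecaster pictured C6-C2 as stretched and the new double bonds as only partly made.

Now I leave the drawing and walk the path. Ground rules come next: the level is B3LYP-D3(BJ)/def2-SVP in the gas phase and the energies are given in electronic energy, unless something else is named; a barrier is counted from the minimum at the reactant end of the path. The bond orders are of Wiberg's kind, in the IAO basis.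

I need one gauge for the walk, and I pick the bond that breaks. I stop on the climb and look at C6 and C2. 4% into the stretch of the path in which the bonds change, the electronic energy at B3LYP-D3(BJ)/def2-SVP in the gas phase stands at 13.5 kcal/mol above the minimum at the reactant end of the path; C6-C2 is 1.66 Å long (bond order 0.83).

How high is the top? The climb comes out as a 28.0 kcal/mol barrier in electronic energy above the minimum at the reactant end of the path at B3LYP-D3(BJ)/def2-SVP in the gas phase. Beside it stands a 31.2 kcal/mol barrier in electronic energy above the minimum at the reactant end of the path at ωB97M-V/def2-TZVP//B3LYP-D3(BJ)/def2-SVP in the gas phase. Now the height: the blind forecast of 27.0 kcal/mol for the barrier in electronic energy above the minimum at the reactant end of the path at B3LYP-D3(BJ)/def2-SVP in the gas phase lies 1.0 kcal/mol under the calculated value and counts as a hit.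

Where is that top on the path? The transition state lies at 51% of the stretch of the path in which the bonds change. What does the breaking bond look like at that spot? 51% into the stretch of the path in which the bonds change, the electronic energy at B3LYP-D3(BJ)/def2-SVP in the gas phase stands at 28.0 kcal/mol above the minimum at the reactant end of the path; C6-C2 is 2.11 Å long (bond order 0.39). How far along is the change in that bond? C6-C2 is half changed at 45% of the stretch of the path in which the bonds change. On the place of the saddle point, the blind forecast that the transition state would be central holds: judged by how far the bond changes have come, the transition state is central. The forecast that the path would run in one stage holds: the path has a single stage.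

I make one more stop past the top and read the same atoms again. 98% into the stretch of the path in which the bonds change, the electronic energy at B3LYP-D3(BJ)/def2-SVP in the gas phase stands at 19.3 kcal/mol above the minimum at the reactant end of the path; C6-C2 is 2.55 Å long (bond order 0.10). The point at 98% of that stretch is not the path's end: its energy stands 16.4 kcal/mol above the minimum at the product end of the path. The calculation finds a reaction energy of 2.9 kcal/mol in electronic energy between the minima at the two ends of the path at B3LYP-D3(BJ)/def2-SVP in the gas phase.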